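`[CH:5]#[N+:7][O-:6].CC[C:9](C)=[S:8]>>CC[C@@:9]1(C)[O:6][N:7]=[CH:5][S:8]1`

`FC(F)(F)[C:5]#[N+:7][O-:6].CC[C:9](C)=[S:8]>>CC[C@:9]1(C)[O:6][N:7]=[C:5](C(F)(F)F)[S:8]1`

The two reactions shown share their class: either one, taken from left to right as drawn, is a 1,3-dipolar cycloaddition of a nitrile oxide to a thiocarbonyl group.

One group separates the two: the hydrogen member has a hydrogen on C5, and the trifluoromethyl member has a trifluoromethyl group on that carbon. On the left-hand side of each reaction stand two molecules. One is the nitrile oxide, a chain of C5, N7 and O6, with a formal positive charge on N7 and a formal negative charge on O6. The other is the thiocarbonyl compound, with C9 double-bonded to S8. On the right-hand side stands one molecule, a five-membered ring that runs from C5 through S8, C9, O6 and N7 and back to C5. In both members the right-hand side has two bonds that the left-hand side lacks: C5-S8 and O6-C9. S8-C9 drops to a single bond. C5-N7 is a triple bond on the left-hand side and a double bond on the right-hand side. The two formal charges are gone. The changed group sits directly on C5, an atom whose bonds change: at the carbon end of the nitrile oxide on the left-hand side, and on the ring carbon between N7 and S8 on the right-hand side.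

The same structures, optimised at B3LYP-D3(BJ)/def2-SVP, are used for both kinds of energy, and the harmonic frequencies come from that level; the reaction energies compared come from the single level B3LYP-D3(BJ)/def2-SVP, for the gas phase; lower means more negative or less positive, and a lower member is named only where the two differ by more than 1.0 kcal/mol; either member's reaction energy is a difference between the separate, relaxed molecules of the two sides: right-hand side less left-hand side; each free energy is that of ideal gases at 1 atm and 298.15 K; where two molecules become one, the free motion of two is traded for vibration in one, and the entropy so lost puts the reaction energy in free energy above the electronic one.

The hydrogen member's reaction energy in electronic energy amounts to -42.2 kcal/mol, the trifluoromethyl member's to -46.1 kcal/mol: the trifluoromethyl member is lower in reaction energy by 3.9 kcal/mol.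

In free energy the hydrogen member shows a reaction energy of -25.8 kcal/mol, the trifluoromethyl member one of -28.1 kcal/mol: a difference of 2.3 kcal/mol, and the trifluoromethyl member lies lower.

Subtracting the hydrogen member's reaction energy from the trifluoromethyl member's gives the energy of a formal exchange: the trifluoromethyl member's reaction forwards, the hydrogen member's backwards.

On going from electronic energy to free energy the reaction energy of the hydrogen member shifts by +16.4 kcal/mol, the one of the trifluoromethyl member by +18.0 kcal/mol; with its sign, the difference is -3.9 kcal/mol before and -2.3 kcal/mol after the change, 1.6 kcal/mol apart.

From 59 reactions of this class 83 pairs were formed and counted: the median sizes are 16.4 kcal/mol for the shift of a reaction energy and 0.8 kcal/mol for the change of a difference; in eight pairs out of ten the change stays at 1.0 kcal/mol or less; ranking is possible in electronic energy for 55 pairs: in free energy the ranking comes out the same in 53, opposite in none, too close to call in 2; this pair was itself counted for the class.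

For a pair of the class that was not counted, the difference in electronic energy is kept as the estimate in free energy, with 1.0 kcal/mol either way covering eight cases out of ten; of the 55 ranked pairs the ranking survives in 53; single reaction energies are shifted at least twice as much, 16.4 kcal/mol against 0.8 kcal/mol in the median; the 1.0 kcal/mol reflects how the differences scatter, not how accurate the harmonic treatment is.

Carried over unchanged, this pair's difference would be off by 1.6 kcal/mol, outside the 1.0 kcal/mol allowed; the ranking is the same both times: the trifluoromethyl member lies lower in electronic energy and in free energy.

How often such an estimate holds was counted on some computed cases of the class; for further cases it may hold less often.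

On the same geometries the more reliable ωB97M-V/def2-TZVP gives electronic reaction energies of -48.3 kcal/mol for the hydrogen member and -53.6 kcal/mol for the trifluoromethyl member.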